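In `C[C:9](=O)[O:6]/[CH:5]=[CH:3]\[CH:8]=[N:4]\C1CCCC1>>C[C:9](=O)[N:4](C1CCCC1)/[CH:8]=[CH:3]\[CH:5]=[O:6]`, one bond has to be made, N4-C9, and one has to be broken, O6-C9. As drawn, from left to right, this step is a 1,5-shift of an acyl group from oxygen to nitrogen. The reactant `C[C:9](=O)[O:6]/[CH:5]=[CH:3]\[CH:8]=[N:4]\C1CCCC1` is an enol acetate and an imine in one chain. C9 is the carbonyl carbon of an acetyl group: it bears a methyl group and its own carbonyl oxygen, and it is tied through O6 to C5. C5 carries a double bond to C3, with O6 and C8 cis across it; C3 is joined by a single bond to C8, and C8 carries a double bond to N4. N4 bears a cyclopentyl group. Each of C5, C3 and C8 bears one hydrogen. In the product `C[C:9](=O)[N:4](/[CH:8]=[CH:3]\[CH:5]=[O:6])C1CCCC1`, N4-C9 is the new bond, and N4 is an amide nitrogen bearing the acetyl group, the cyclopentyl group and C8. N4-C8 drops to a single bond, C8-C3 rises to a double bond, C3-C5 drops to a single bond, and C5-O6 rises to a double bond, which makes O6 the oxygen of an aldehyde at C5. Both barriers are electronic energies in the gas phase, counted from the reactant at its lowest located minimum, on geometries from B3LYP-D3(BJ)/def2-SVP. This step's barrier reads 17.8 kcal/mol at M06-2X/def2-TZVP and 16.9 kcal/mol at ωB97M-V/def2-TZVP, a move by -0.9 kcal/mol. For that change the class's median is -0.9 kcal/mol over 146 steps computed alike; eight of ten lie between -1.8 kcal/mol and -0.5 kcal/mol; this step lies inside that span. What to allow for on a next step of this class computed alike: 0.9 kcal/mol around the barrier at M06-2X/def2-TZVP with the class's median added, as in eight of ten or more of these steps. Taken as it is, this step's barrier at M06-2X/def2-TZVP misses the one at ωB97M-V/def2-TZVP by 0.9 kcal/mol; adding the median gives 16.9 kcal/mol and leaves 0.0 kcal/mol: within the allowance. This step is itself among the 146 steps counted.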